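Question: how high is the barrier for the addition of `C[Si](C)(C)[N:4]=[N+:5]=[N-:7]` to `[CH2:3]=[C:9](C)C(C)=O` when one saddle point is evaluated at several levels of theory?

Two bonds have to be made, N4-C9 and N7-C3, and as drawn no bond has to be broken outright. N4 is the azide nitrogen that carries the trimethylsilyl group, and N7 is the terminal nitrogen at the other end of the three-nitrogen chain, with N5 between them. C9 is the alkene carbon that bears both the methyl group and the acetyl group, and C3 is the methylene end of the same double bond. With labels, the step is `C[Si](C)(C)[N:4]=[N+:5]=[N-:7].CC(=O)[C:9](C)=[CH2:3]>>CC(=O)[C@:9]1(C)[N:4]([Si](C)(C)C)[N:5]=[N:7][CH2:3]1`. In the drawn structures C9-C3 drops to a single bond, and N4-N5 drops to a single bond as well. The product `CC(=O)[C@@:9]1(C)[CH2:3][N:7]=[N:5][N:4]1[Si](C)(C)C` holds a ring made of three nitrogens and two carbons, with the silyl group still on N4 and a quaternary C9 next to it. At the saddle point the reacting atoms form a ring of five atoms, and the acetyl carbonyl group is s-trans to the reacting C9-C3 double bond.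

The saddle point and the minima on both sides were optimised at B3LYP-D3(BJ)/def2-SVP in the gas phase; every other level is a single point on those geometries. Two questions are open. What does each level give for the barrier? By how much does each differ from the geometry's own level?

A convention is needed for the energies: barriers are counted from the separated molecules; unless something else is named they are given in electronic energy, in the gas phase, at B3LYP-D3(BJ)/def2-SVP.

For the barriers, on the geometries optimised at B3LYP-D3(BJ)/def2-SVP, the saddle point's and those of the minima on both sides, the barrier in electronic energy above the separated molecules in the gas phase comes to 12.0 kcal/mol at B3LYP-D3(BJ)/def2-SVP, 11.9 kcal/mol at PBE0-D3(BJ)/def2-SVP and 19.0 kcal/mol at ωB97M-V/def2-TZVP.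

The reaction energies are taken in the same order of levels. At the geometry's own level the calculation finds a reaction energy of -20.5 kcal/mol in electronic energy between the separate, relaxed molecules of the two sides at B3LYP-D3(BJ)/def2-SVP in the gas phase. Next comes a reaction energy of -27.4 kcal/mol in electronic energy between the separate, relaxed molecules of the two sides at PBE0-D3(BJ)/def2-SVP//B3LYP-D3(BJ)/def2-SVP in the gas phase. The third value is a reaction energy of -23.2 kcal/mol in electronic energy between the separate, relaxed molecules of the two sides at ωB97M-V/def2-TZVP//B3LYP-D3(BJ)/def2-SVP in the gas phase.

Now the shifts of the barrier. Set against B3LYP-D3(BJ)/def2-SVP, PBE0-D3(BJ)/def2-SVP//B3LYP-D3(BJ)/def2-SVP moves the barrier, counted from the separated molecules, by 0.2 kcal/mol, which counts as about the same, both in electronic energy in the gas phase. Set against B3LYP-D3(BJ)/def2-SVP, ωB97M-V/def2-TZVP//B3LYP-D3(BJ)/def2-SVP raises the barrier, counted from the separated molecules, by 6.9 kcal/mol, both in electronic energy in the gas phase.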